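The ring of atoms in which the bonds change stands at the saddle point of this reaction: `N#CC[C@@H:6]([C:8]#[CH:2])[O:4][CH:7]=[CH2:9]>>N#CC[CH:6]=[C:8]=[CH:2][CH2:9][CH:7]=[O:4]`. As drawn, from left to right, this step is a propargyl Claisen-type [3,3]-sigmatropic rearrangement to an allene.

Which atoms make up that ring? At the saddle point the reacting atoms form a ring of six atoms: going round, they are C6, O4, C7, C9, C2 and C8, with C8 joined back to C6.

What does the left side hold? The reactant is `N#CC[C@@H:6]([C:8]#[CH:2])[O:4][CH:7]=[CH2:9]`, a propargyl vinyl ether. C6 is a stereocentre, drawn with a definite configuration, and it carries four different things: a hydrogen, a cyanomethyl group, the alkyne carbon C8 and the ether oxygen O4. O4 links C6 to C7, the inner carbon of a vinyl group whose terminal methylene carbon is C9. C8 is triple-bonded to C2, the terminal alkyne carbon. The reacting atoms therefore lie along one open chain, C2, C8, C6, O4, C7, C9, with an unsaturated carbon at each end.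

What does the right side hold? The product is `N#CC[CH:6]=[C:8]=[CH:2][CH2:9][CH:7]=[O:4]`. Here C6, C8 and C2 make up an allene, with C8 in the middle. C6 still bears its hydrogen and its cyanomethyl group. C2 bears its hydrogen and now carries C9, a methylene carbon that stands between C2 and C7. C7 and O4 are the aldehyde group at the end of the chain. The product is drawn with no stereo mark.

Which bonds change? One bond forms and one breaks: C9-C2 forms, joining the two ends of the chain, and O4-C6 breaks, parting the ether oxygen from the carbon with the cyanomethyl group. Four further bonds change their order. C7-O4 rises to a double bond, C6-C8 rises to a double bond, C9-C7 drops to a single bond, and C8-C2 goes from a triple bond to a double bond. These six bonds are the six sides of the ring at the saddle point.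

Which groups sit on or next to the reacting atoms? Of the six, only C6 bears a group other than hydrogen: the cyanomethyl group, its methylene carbon bonded directly to C6 and its cyano group attached to that methylene carbon. C6, C7 and C2 each bear one hydrogen in the reactant, and C9 bears two. C8 and O4 bear nothing beyond their neighbours in the chain.

How far a bond has come means the share that it has made of its change in Wiberg bond order between the path's two ends; energies are electronic, at B3LYP-D3(BJ)/def2-SVP, in the gas phase, counted from the minimum at the reactant end of the path. 21.4 kcal/mol up to the saddle point, -27.1 kcal/mol from end to end of the path. The saddle point has C9-C2 at 2.12 Å (bond order 0.37) and O4-C6 at 1.71 Å (bond order 0.58).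

At the saddle point the two forming and breaking bonds have come 38% of their way on the mean; its class, 120 steps computed alike, has a median of 38%, with eight of ten from 32% to 41%: this step lies inside that span. These steps split at their median reaction energy, -24.9 kcal/mol: the more downhill half has its saddle points at a median of 37%, the other half at 40%: in this class the bonds have come less far at the saddle points of the more downhill steps; this step is of the more downhill half. Three classes, computed alike and ordered by their median reaction energies, each with that median and, behind it, the median of how far the bonds have come at its saddle points: 222 steps of the kind a diimide reduction of an alkene: -71.4 kcal/mol, 21%; this step's own class, 120 steps: -24.9 kcal/mol, 38%; 67 steps of the kind a [1,7]-sigmatropic hydrogen shift: -3.7 kcal/mol, 49%.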